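I start at the reactant end, with every bond still as drawn. The molecule is `N[C:8]([N+:9]#[C:3][O-])=[CH2:1]`. C8 sits in the middle. It carries an amino group, a double bond to the methylene carbon C1, and a single bond to N9. N9 bears a formal positive charge and is drawn with a triple bond to C3. C3 ends in an oxygen that bears the formal negative charge.

Now the product, `N[C:8]1=[N:9][C:3](=O)[CH2:1]1`. I count its ring: C8, N9, C3, C1. Four atoms. C3 is now a carbonyl carbon. C1 is still a methylene carbon, but it has two carbon neighbours in the ring.

I list the changes by comparing the two drawings. C1-C3 forms. That is the only new bond, and nothing breaks. C8-C1 drops to a single bond. C8-N9 rises to a double bond. N9-C3 drops to a single bond. The bond from C3 to oxygen rises to a double bond. Done. The chain closes on itself, and the reacting atoms at the transition state form a ring of four atoms.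

My questions. How long is C1-C3 where the bond changes set in, and what is the energy there? Where on the path does the transition state lie? How high is the barrier? Does the path run in one go? How far has C1-C3 come on the product side of the top?

Two conventions, then I walk. On the first, by bond order is meant the Wiberg bond order in the IAO basis, by charge the IAO charge. On energies, barriers are counted from the minimum at the reactant end of the path; unless something else is named they are given in electronic energy, in the gas phase, at B3LYP-D3(BJ)/def2-SVP.

I go to the start of the stretch and look at the gap between the methylene carbon and the carbon next to oxygen. The calculation finds that at 1% of the stretch of the path in which the bonds change the electronic energy at B3LYP-D3(BJ)/def2-SVP in the gas phase is 18.4 kcal/mol above the minimum at the reactant end of the path, with C1-C3 at 2.36 Å (bond order 0.09).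

Next I want the top. I keep my eye on the same two carbons and ask where the energy peaks. In the computed path, the transition state comes at 39% of the stretch of the path in which the bonds change. As for its character, judged by how far the bond changes have come, the transition state is central.

Now the height. For the path itself the computed result is a barrier of 28.7 kcal/mol in electronic energy above the minimum at the reactant end of the path at B3LYP-D3(BJ)/def2-SVP in the gas phase. A single-point energy on the same geometries yields a barrier of 25.9 kcal/mol in electronic energy above the minimum at the reactant end of the path at ωB97M-V/def2-TZVP//B3LYP-D3(BJ)/def2-SVP in the gas phase.

Is there a stop on the way, some plateau where the chain rests? I check the shape of the profile: the path runs in one stage.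

The new bond has its own marker, and I note it: C1-C3 is half changed at 45% of the stretch of the path in which the bonds change.

Last stop, the product side. The ring is what I look at now, and again the distance between C1 and C3 tells me where the closure stands. Here the computed path shows that at 76% of the stretch of the path in which the bonds change the electronic energy at B3LYP-D3(BJ)/def2-SVP in the gas phase is 20.2 kcal/mol above the minimum at the reactant end of the path, with C1-C3 at 1.81 Å (bond order 0.74).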